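The reasoning starts from the reaction as drawn, `O=[C:8](O)[NH:3][CH2:1][CH:9]=O>>O=[C:8](O)[CH2:1][NH:3][CH:9]=O`. The first thought on seeing it would be that two carbonyl-bearing groups change places between neighbouring atoms. The drawing shows what has to happen. On the left, N3 bears the carboxyl carbon C8 and the methylene carbon C1 bears the formyl carbon C9. On the right, C8 stands on C1 and C9 stands on N3. Two bonds form, C1-C8 and N3-C9, and two break, C1-C9 and N3-C8. The methylene carbon stays bonded to the nitrogen on both sides of the arrow.

The forecaster pictured a concerted double migration across that surviving bond. It reasoned that both migrating carbons would bridge C1 and N3 at the same moment. The forecaster expected each of them to be only partly bonded to both ends, inside a small ring built from the four reacting atoms. Carbonyl carbons should help here, since each could pyramidalize and take up electron density in its carbonyl pi system while bridging. The forecaster thought the nitrogen lone pair could also push on the departing C8. Even so, two bonds would have to break and two would have to form in one event through a small ring. The forecaster assumed that no external nucleophile or base would be there to assist. It also reasoned that no ring would hold the partners in place. The forecaster concluded that the barrier would be out of thermal reach.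

For the shape of the saddle point, the forecaster turned to the two ends of the step. It expected the amide beside a carboxylic acid to be more stable than the carbamic acid beside an aldehyde. The amide should gain strong conjugation of its lone pair with the carbonyl, and the aldehyde should give up little. That release of energy should pull the transition state toward the reactant side, but the forecaster argued that the symmetry of the double migration would keep it near the middle. The forecaster concluded that the transition state would be central. It expected the forming C1-C8 bond to be still long. It expected the breaking N3-C8 bond to be stretched well beyond its normal length.

How high does the saddle point stand? For the energies, barriers are counted from the minimum at the reactant end of the path; unless something else is named they are given in electronic energy, in the gas phase, at ωB97M-V/def2-TZVP//B3LYP-D3(BJ)/def2-SVP. The barrier in electronic energy above the minimum at the reactant end of the path in the gas phase, always with the saddle point and the minima on both sides as optimised at B3LYP-D3(BJ)/def2-SVP, comes to 82.7 kcal/mol at B3LYP-D3(BJ)/def2-SVP, 81.4 kcal/mol at M06-2X/def2-TZVP and 82.6 kcal/mol at ωB97M-V/def2-TZVP. The blind forecast of 60.0 kcal/mol for the barrier in electronic energy above the minimum at the reactant end of the path at ωB97M-V/def2-TZVP//B3LYP-D3(BJ)/def2-SVP in the gas phase was 22.6 kcal/mol too low.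

The geometry comes next. At the saddle point the reacting atoms form a ring of four atoms. For the new carbon-carbon bond, the optimised structures have C1-C8 at 1.54 Å at the product end of the path and C1-C8 at 1.99 Å at the transition state. The forecast of 2.10 Å for C1-C8 was 0.11 Å too long, which counts as a hit. The bond from the nitrogen to the carboxyl carbon starts from N3-C8 at 1.40 Å at the reactant end of the path and stands at N3-C8 at 1.55 Å at the transition state. The forecast of 1.90 Å for N3-C8 was 0.35 Å too long. The new bond from the formyl carbon to the nitrogen comes with N3-C9 at 1.35 Å at the product end of the path and N3-C9 at 1.44 Å at the transition state. The old bond from the formyl carbon to the methylene carbon comes with C1-C9 at 1.51 Å at the reactant end of the path and C1-C9 at 2.42 Å at the transition state.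

Lengths aside, bond orders are Wiberg bond orders in the IAO basis and charges are IAO charges, at B3LYP-D3(BJ)/def2-SVP. In the saddle-point structure, the bond order of C1-C8 at the transition state, 0.37, is smaller than that of N3-C9, 0.94, and the bond order of C1-C9 at the transition state, 0.16, is smaller than that of N3-C8, 0.71. Among the bonds that are going, C1-C9 has made 85% of its change in bond order at the transition state, and N3-C8 has made 35% of its change in bond order. Among the bonds that are coming, N3-C9 has made 72% of its change in bond order, and C1-C8 has made 40% of its change in bond order. Along the path N3-C9 changes before C1-C9, and along the path C1-C9 changes before N3-C8. The path runs in two stages through a single transition state, with no minimum between them. The guess that both migrating carbons would bridge at the same moment does not hold: the formyl carbon moves well ahead of the carboxyl carbon. The charges on the methylene carbon are -0.19 e on C1 at the reactant end of the path and -0.43 e on C1 at the transition state. The nitrogen carries -0.39 e on N3 at the reactant end of the path and -0.20 e on N3 at the transition state. The four bond changes as a set come to a synchronicity of 0.76 at the transition state. On average the four forming and breaking bonds stand at 58% of their change in bond order at the transition state. The blind forecast that the transition state would be central holds: the saddle point is central.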